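`CCC[C@@H:5](C)[C:8](=O)[N:4]=[N+:2]=[N-:1]>>CCC[C@@H:5](C)[N:4]=[C:8]=O.[N:2]#[N:1]`

`COC[C@H:5](C)[C:8](=O)[N:4]=[N+:2]=[N-:1]>>COC[C@H:5](C)[N:4]=[C:8]=O.[N:2]#[N:1]`

Read from left to right, both reactions drawn here are of one class: each is a Curtius rearrangement.

The two structures differ at one position: the group on C5 is a propyl group in the propyl member and a methoxymethyl group in the methoxymethyl member, with an oxygen atom in the place that the central methylene occupies in the propyl group. Each reactant is an acyl azide. In both, C5 also bears a methyl group and a hydrogen and is bonded to the carbonyl carbon C8, which carries the azide chain of N4, N2 and N1. The same bonds change in the propyl member and the methoxymethyl member. C5-N4 forms, C5-C8 breaks and N4-N2 breaks. C8-N4 rises to a double bond. The varied group is bonded directly to C5, an atom at which one bond forms and another breaks, and the oxygen atom of the methoxymethyl group is separated from C5 by one methylene carbon. C5 keeps the varied group, its methyl group and its hydrogen from reactant to product. Each reaction gives two products: an isocyanate, in which N4 links C5 to C8 and C8 retains its oxygen, and dinitrogen, in which N2 and N1 are joined by a triple bond.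

All barriers here are electronic energies in the gas phase; two barriers that lie 1.0 kcal/mol or less apart count as too close to call; both levels use one set of geometries, optimised at B3LYP-D3(BJ)/def2-SVP; either member's barrier starts from the reactant at its lowest located minimum.

The barriers at B3LYP-D3(BJ)/def2-SVP are 34.1 kcal/mol for the propyl member and 35.7 kcal/mol for the methoxymethyl member: the propyl member has the lower barrier, by 1.6 kcal/mol.

At B3LYP-D3(BJ)/def2-TZVP the calculation gives 28.6 kcal/mol for the propyl member and 30.1 kcal/mol for the methoxymethyl member: the propyl member has the lower barrier, by 1.5 kcal/mol.

Between B3LYP-D3(BJ)/def2-SVP and B3LYP-D3(BJ)/def2-TZVP the two barriers move by -5.5 kcal/mol (the propyl member) and -5.6 kcal/mol (the methoxymethyl member); with its sign, as the methoxymethyl member's barrier less the propyl member's, the gap reads +1.6 kcal/mol and then +1.5 kcal/mol: a move of 0.1 kcal/mol.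

Taking the counted pairs of the class together, 297 pairs of 203 reactions, a gap moves by 0.2 kcal/mol in the median where a barrier moves by 5.7 kcal/mol (sizes alone), and by 0.6 kcal/mol or less in eight pairs of ten; counted over the 146 pairs whose gap is called at B3LYP-D3(BJ)/def2-SVP: the same order at B3LYP-D3(BJ)/def2-TZVP in 129, the other order in none, too close to call in 17; this pair is one of those counted.

As for a further pair of this class, carry the gap over from B3LYP-D3(BJ)/def2-SVP to B3LYP-D3(BJ)/def2-TZVP unchanged and allow 0.6 kcal/mol, which covers eight cases of ten; a barrier by itself moves by 5.7 kcal/mol in the median, at least twice as far as a gap (0.2 kcal/mol); what is counted is what the change of level does to a pair's gap, not the error of either level.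

With 0.1 kcal/mol, the move of this pair's gap lies within the allowance of 0.6 kcal/mol; the propyl member has the lower barrier at B3LYP-D3(BJ)/def2-SVP and at B3LYP-D3(BJ)/def2-TZVP alike: the order holds.

How often such an estimate holds was counted on some computed cases of the class; for further cases it may hold less often.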